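When the group on this ring changes, what else changes from member to member alongside the barrier? Start with the reaction as drawn for the tert-butyl member: `CC(C)(C)c1cn[nH:3][c:6](=[O:5])c1.[OH2:8]>>CC(C)(C)c1cn[n:3][c:6]([OH:5])c1.[OH2:8]`. The ring molecule is `CC(C)(C)c1cn[nH]c(=O)c1`, the other reactant is a single water, `O`, and the product side holds `CC(C)(C)c1cnnc(O)c1` and a water again.

All six members do the same thing. H3 sits on N3 and ends on O8. H8 sits on O8 and ends on O5. H3-N3 and O8-H8 break, H3-O8 and O5-H8 form, all in the same step. C6-O5 drops to a single bond. The water on the product side holds H3 in place of H8, and the ring molecule now carries its hydrogen on oxygen.

Now what differs. The ring is six-membered, with four carbons and two nitrogens. The varied group stands on the ring carbon directly across from N3, and one unlabelled ring carbon separates that position from C6. None of the reacting atoms carries the group.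

Sort the groups by what is joined to the ring. The methoxy member, `COc1cn[nH]c(=O)c1`, is attached through oxygen; the other five are attached through carbon. Among those five, the attached carbon is a carbonyl carbon in the methoxycarbonyl member, `COC(=O)c1cn[nH]c(=O)c1`, and in the acetyl member, `CC(=O)c1cn[nH]c(=O)c1`. It carries three fluorines in the trifluoromethyl member, `O=c1cc(C(F)(F)F)cn[nH]1`, three hydrogens in the methyl member, `Cc1cn[nH]c(=O)c1`, and three carbons in the tert-butyl member. Keep these drawn sets in mind for what comes next. Does a set share a barrier? How high is the climb for each group?

Convention for these notes: read every energy as electronic energy at ωB97M-V/def2-TZVP on geometries from B3LYP-D3(BJ)/ma-def2-SVP (with p functions on hydrogen) in a conductor-like polarizable continuum model of water unless the sentence names something else, and every barrier as measured from the separated molecules; the geometries were optimised in that medium too.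

Take the members in pairs. In the calculation, the barrier in electronic energy above the separated molecules at ωB97M-V/def2-TZVP//B3LYP-D3(BJ)/ma-def2-SVP (with p functions on hydrogen) in a conductor-like polarizable continuum model of water for the methyl member, 13.9 kcal/mol, and that for the trifluoromethyl member, 13.7 kcal/mol, are about the same. The next pair crosses the drawn sets too: computed, the barrier in electronic energy above the separated molecules at ωB97M-V/def2-TZVP//B3LYP-D3(BJ)/ma-def2-SVP (with p functions on hydrogen) in a conductor-like polarizable continuum model of water for the methoxy member, 14.0 kcal/mol, and that for the acetyl member, 14.4 kcal/mol, are about the same. For the third pair, the calculation finds that the barrier in electronic energy above the separated molecules at ωB97M-V/def2-TZVP//B3LYP-D3(BJ)/ma-def2-SVP (with p functions on hydrogen) in a conductor-like polarizable continuum model of water for the methoxycarbonyl member, 13.8 kcal/mol, is lower than that for the tert-butyl member, 14.9 kcal/mol. The six barriers span a range of 1.2 kcal/mol between the lowest and the highest value of the barrier in electronic energy above the separated molecules at ωB97M-V/def2-TZVP//B3LYP-D3(BJ)/ma-def2-SVP (with p functions on hydrogen) in a conductor-like polarizable continuum model of water in the series.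

What about the reaction energy, one member at a time? Taking the three groups with fluorine or a carbonyl carbon, the calculation has a reaction energy of 7.3 kcal/mol in electronic energy between the separate, relaxed molecules of the two sides at ωB97M-V/def2-TZVP//B3LYP-D3(BJ)/ma-def2-SVP (with p functions on hydrogen) in a conductor-like polarizable continuum model of water for the methoxycarbonyl member, a reaction energy of 7.5 kcal/mol in electronic energy between the separate, relaxed molecules of the two sides at ωB97M-V/def2-TZVP//B3LYP-D3(BJ)/ma-def2-SVP (with p functions on hydrogen) in a conductor-like polarizable continuum model of water for the trifluoromethyl member and a reaction energy of 7.6 kcal/mol in electronic energy between the separate, relaxed molecules of the two sides at ωB97M-V/def2-TZVP//B3LYP-D3(BJ)/ma-def2-SVP (with p functions on hydrogen) in a conductor-like polarizable continuum model of water for the acetyl member. The other three come out with a reaction energy of 7.8 kcal/mol in electronic energy between the separate, relaxed molecules of the two sides at ωB97M-V/def2-TZVP//B3LYP-D3(BJ)/ma-def2-SVP (with p functions on hydrogen) in a conductor-like polarizable continuum model of water for the tert-butyl member, a reaction energy of 7.9 kcal/mol in electronic energy between the separate, relaxed molecules of the two sides at ωB97M-V/def2-TZVP//B3LYP-D3(BJ)/ma-def2-SVP (with p functions on hydrogen) in a conductor-like polarizable continuum model of water for the methyl member and a reaction energy of 8.6 kcal/mol in electronic energy between the separate, relaxed molecules of the two sides at ωB97M-V/def2-TZVP//B3LYP-D3(BJ)/ma-def2-SVP (with p functions on hydrogen) in a conductor-like polarizable continuum model of water for the methoxy member.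

Next quantity: how far each bond has come at the saddle point. One definition is needed here: by bond order is meant the Wiberg bond order in the IAO basis, at B3LYP-D3(BJ)/ma-def2-SVP (with p functions on hydrogen). Where on the path does that saddle point stand? In the calculation, the transition state is central in all six members.

Bond by bond, then, beginning with H3, the hydrogen that comes off N3. The members stand in rising order of the share of its change in bond order that H3-O8 has made at the transition state: the tert-butyl member, 47%, and the methoxy member, 48%, and the methyl member, 48%, about the same; the acetyl member, 62%, and the methoxycarbonyl member, 63%, and the trifluoromethyl member, 64%, about the same. For the bond that this hydrogen gives up, they stand in rising order of the share of its change in bond order that H3-N3 has made at the transition state: the tert-butyl member, 45%, and the methoxy member, 46%, and the methyl member, 46%, about the same; the acetyl member, 62%, and the methoxycarbonyl member, 62%, and the trifluoromethyl member, 64%, about the same.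

Now H8, the hydrogen that travels from O8 to O5. On the oxygen of the ring molecule the members stand in rising order of the share of its change in bond order that O5-H8 has made at the transition state: the trifluoromethyl member, 40%, and the methoxycarbonyl member, 42%, and the acetyl member, 43%, about the same; the methyl member, 66%, and the tert-butyl member, 67%, and the methoxy member, 68%, about the same. On the water oxygen they stand in rising order of the share of its change in bond order that O8-H8 has made at the transition state: the trifluoromethyl member, 40%, and the acetyl member, 42%, and the methoxycarbonyl member, 42%, about the same; the methyl member, 64%, and the methoxy member, 65%, and the tert-butyl member, 65%, about the same.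

What do single members look like from the inside? Take one from each block of those orders. H3-O8 and H3-N3 are about equally far along at the transition state of the trifluoromethyl member, and O5-H8 and O8-H8 are about equally far along at the transition state of the trifluoromethyl member. At the transition state of the tert-butyl member, H3-O8 is less advanced than O5-H8, and at the transition state of the tert-butyl member, H3-N3 is less advanced than O8-H8.

One quantity left: how evenly do the bonds change across the four at once? For the groups with fluorine or a carbonyl carbon, the calculation has a synchronicity of 0.85 at the transition state of the trifluoromethyl member, a synchronicity of 0.87 at the transition state of the methoxycarbonyl member and a synchronicity of 0.87 at the transition state of the acetyl member. The remaining three show a synchronicity of 0.90 at the transition state of the methyl member, a synchronicity of 0.88 at the transition state of the methoxy member and a synchronicity of 0.88 at the transition state of the tert-butyl member.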